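The step as drawn is `O=[C:4]=[CH:7]C(F)(F)F.C[C:6]1=[CH:2]C1>>C[C@:6]12C[C@H:2]1[C@@H:7](C(F)(F)F)[C:4]2=O`. The step drawn here, read from left to right, is a [2+2] cycloaddition of a ketene with an alkene to a cyclobutanone. The ketene `O=[C:4]=[CH:7]C(F)(F)F` has a trifluoromethyl group and one hydrogen on C7, and C7 is double-bonded to C4, the carbon that carries the oxygen. The alkene `C[C:6]1=[CH:2]C1` is a three-membered ring with its double bond inside the ring: C6 bears a methyl group, C2 bears one hydrogen, and a methylene carbon links the two. Two bonds form: C7-C2 forms between the trifluoromethyl-bearing carbon and the hydrogen-bearing alkene carbon, and C4-C6 forms between the carbonyl carbon and the methyl-bearing alkene carbon. C7-C4 drops to a single bond, and C6-C2 drops to a single bond. In the product `C[C@:6]12C[C@H:2]1[C@@H:7](C(F)(F)F)[C:4]2=O`, C4, C6, C2 and C7 make a four-membered ring, which shares C6 and C2 with the three-membered ring. C6 there has four carbon neighbours, while C2 and C7 each have three carbon neighbours and one hydrogen. The drawn product carries stereo marks at C6, C2 and C7. The geometries are those optimised in the gas phase, and a solvent model enters by single-point energies on them; a barrier is counted from the separated molecules; every barrier here is an electronic energy at B3LYP-D3(BJ)/def2-SVP. For this step the calculation gives a barrier of 14.9 kcal/mol in the gas phase and of 12.5 kcal/mol in a conductor-like polarizable continuum model of toluene, and the shift is -2.4 kcal/mol. With 79 steps of this class counted, the shifts centre on a median of -1.7 kcal/mol, with eight of ten inside -3.1 kcal/mol to -0.9 kcal/mol; this step, itself counted, lies within that span. Where a further step of this class comes in, the class's rule gives that step's barrier in the conductor-like model of toluene as the one in the gas phase less 1.7 kcal/mol; the margin on that is 1.4 kcal/mol (so far does the span reach from its median); the margin tells how well the one medium's barrier can stand in for the other's, nothing on the continuum model's accuracy; the margin of this class is larger than half of its median shift (1.4 kcal/mol against 1.7 kcal/mol): in eight of ten counted steps the barrier shifts the same way, by -3.1 kcal/mol at one end and -0.9 kcal/mol at the other. Carried out on this step, the rule gives 14.9 kcal/mol less 1.7 kcal/mol, that is 13.2 kcal/mol; computed in the conductor-like model of toluene, the barrier is 12.5 kcal/mol, and that leaves 0.7 kcal/mol, inside the margin; had nothing been taken off, 2.4 kcal/mol would lie between the two.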